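Question: how do the two partners of `CC(=O)[C:2]#[N+:8][O-:6].COB(OC)[C:5]#[CH:9]>>COB(OC)[c:5]1[c:2](C(C)=O)[n:8][o:6][cH:9]1` join, how far have the two new bonds come at the transition state, and how high is the barrier?

To name the molecules, partner A is `CC(=O)[C:2]#[N+:8][O-:6]`, which bears C2, O6 and N8, and partner B is `[CH:9]#[C:5]B(OC)OC`, which bears C5 and C9. The frontier orbitals open the answer: the calculation places the HOMO of partner A at -7.6 eV at B3LYP-D3(BJ)/def2-SVP and the LUMO of partner A at -2.3 eV at B3LYP-D3(BJ)/def2-SVP. For the other molecule it has the HOMO of partner B at -7.7 eV at B3LYP-D3(BJ)/def2-SVP and the LUMO of partner B at -0.4 eV at B3LYP-D3(BJ)/def2-SVP. Which pairing of filled and empty orbital lies closer in energy? Here the gap from the HOMO of partner B to the LUMO of partner A at B3LYP-D3(BJ)/def2-SVP, 5.4 eV, is smaller than the gap from the HOMO of partner A to the LUMO of partner B at B3LYP-D3(BJ)/def2-SVP, 7.2 eV. In which direction does charge flow? Note that charges are IAO charges and bond orders are Wiberg bond orders in the IAO basis, at B3LYP-D3(BJ)/def2-SVP. On that footing, partner A has taken up 0.03 e of charge at the transition state.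

Now the bonds, read from the drawn structures. C2 carries the acetyl group and is triply bonded to N8, which holds O6. C5 carries the dimethoxyboryl group and is triply bonded to C9, the end with the hydrogen. Two bonds form: C2-C5 closes between the two substituted carbons, and O6-C9 closes between the oxygen and the unsubstituted carbon. The product is a ring of five atoms in which the acetyl group and the boryl group stand on neighbouring carbons. The reacting atoms also form a ring of five at the transition state.

How close are the ends at the saddle point? The optimised structure shows C2-C5 at 2.24 Å and O6-C9 at 2.45 Å at the transition state. For scale, the finished ring has C2-C5 measuring 1.44 Å at the product end of the path and O6-C9 measuring 1.35 Å. How much bonding is there already? By bond order, C2-C5 has covered 19% of the way to its product bond order at the transition state, and O6-C9 has covered 14% of the way to its product bond order. Where on the way from reactants to product does this point lie? By that count the transition state is early. What does the motion across the saddle consist of? The structure has a single imaginary frequency of 362i cm-1, and C2-C5 makes up 72% of the stretching of the two forming bonds in the imaginary mode. Is there any stop on the way? In the calculation the path has a single stage, and along the path O6-C9 lags behind C2-C5.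

Last come the energies: energies are given in free energy (harmonic, 1 atm) at ωB97M-V/def2-TZVP//B3LYP-D3(BJ)/def2-SVP in the gas phase, unless something else is named, and a barrier is counted from the complex of the two partners. The climb comes out as a barrier of 17.0 kcal/mol in free energy (harmonic, 1 atm) above the complex of the two partners at ωB97M-V/def2-TZVP//B3LYP-D3(BJ)/def2-SVP in the gas phase. Where does the step end? The ring closure finishes with a -70.8 kcal/mol reaction energy in free energy (harmonic, 1 atm) between the minima at the two ends of the path at ωB97M-V/def2-TZVP//B3LYP-D3(BJ)/def2-SVP in the gas phase.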